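`C/[CH:8]=[N+:4](/C)[O-:2].N#C[C:3](C#N)=[CH2:1]>>C[C@H:8]1[N:4](C)[O:2][C:3](C#N)(C#N)[CH2:1]1`

`CC/[CH:8]=[N+:4](/C)[O-:2].N#C[C:3](C#N)=[CH2:1]>>CC[C@H:8]1[N:4](C)[O:2][C:3](C#N)(C#N)[CH2:1]1`

Taken from left to right as drawn, each of the two reactions is a 1,3-dipolar cycloaddition of a nitrone to an alkene.

Same in the methyl member and the ethyl member: the alkene on the left-hand side, with a methylene end C1 double-bonded to C3, and C3 carrying two cyano groups. Same too is the nitrone core it meets: C8 double-bonded to N4, N4 bearing a methyl group and a formal positive charge, and O2 on N4 with a formal negative charge. Each left-hand side is two separate molecules, a nitrone and this alkene; each right-hand side is one neutral molecule with a ring of five atoms, running N4, O2, C3, C1, C8. The right-hand side has two bonds that the left-hand side lacks: C8-C1 is a new bond, and O2-C3 is a new bond. C8-N4 drops to a single bond, C1-C3 drops to a single bond, and the two formal charges are gone. The one change between the members is the group on C8: the methyl member has a methyl group there, the ethyl member an ethyl group. On both sides of each reaction that group sits directly on C8, an atom whose bonds change; in the ethyl member, its methylene carbon is the atom bonded to C8.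

Both reaction energies are defined alike: the difference between the separate, relaxed molecules of the two sides, with the left-hand side subtracted; the structures of reactants and products were optimised once, at B3LYP-D3(BJ)/def2-SVP, and their harmonic frequencies come from that level too; lower means more negative or less positive, and a lower member is named only where the two differ by more than 1.0 kcal/mol; the four reaction energies are computed at B3LYP-D3(BJ)/def2-SVP for the gas phase; in the zero-point-corrected energy each molecule's electronic energy is raised by the zero-point energy of its harmonic vibrations.

The methyl member's reaction energy in electronic energy amounts to -21.9 kcal/mol, the ethyl member's to -22.4 kcal/mol: a difference of 0.5 kcal/mol, too close to call.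

Taken in the zero-point-corrected energy, the reaction energy is -18.2 kcal/mol in the methyl member's case and -19.3 kcal/mol in the ethyl member's: a difference of 1.1 kcal/mol, and the ethyl member lies lower.

The ethyl member's reaction energy less the methyl member's equals the energy of an exchange on paper, in which the ethyl member's reaction runs forwards and the methyl member's backwards.

As the kind of energy changes, the methyl member's reaction energy shifts by +3.7 kcal/mol, the ethyl member's by +3.1 kcal/mol: the difference goes from -0.5 kcal/mol to -1.1 kcal/mol, a change of 0.6 kcal/mol.

In this class, where 286 pairs of 353 reactions are counted, a reaction energy shifts by 4.3 kcal/mol in the median, a difference by 0.2 kcal/mol (sizes only); eight in ten differences change by 0.5 kcal/mol at most; a lower member is named in electronic energy in 195 pairs; in the zero-point-corrected energy that member stays lower in 190, gives way in none, and the call is too close in 5; this pair is one of the pairs counted for the class.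

In the case of one more pair from this class, the difference in the zero-point-corrected energy can be put equal to the one in electronic energy, a rule that is off by 0.5 kcal/mol or less eight times out of ten; in 190 of the 195 ranked pairs the lower member stays the same; for a single reaction energy the median shift is 4.3 kcal/mol: at least twice a difference's 0.2 kcal/mol; whether the harmonic treatment is right in itself, these counts do not say.

This pair: a change of 0.6 kcal/mol in the difference, outside the 0.5 kcal/mol that covers eight pairs in ten; the call is too close in electronic energy; in the zero-point-corrected energy the lower reaction energy belongs to the ethyl member.

How often such an estimate holds was counted on some computed cases of the class; for further cases it may hold less often.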